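What sits on the reacting atoms, and what can you read off before any energy comes in? Here is the step as drawn: `C[S:9]C(F)(F)F.FC(F)(F)c1cccc([C:2](=[O:6])[O:4][OH:3])c1>>C[S@@:9](C(F)(F)F)=[O:3].FC(F)(F)c1cccc([C:2]([OH:6])=[O:4])c1`. Take the left side. The sulfur S9 carries two groups, a methyl group and a trifluoromethyl group, and it has no oxygen yet. Its partner is a peroxy acid: C2 bears a double-bonded O6 and a single-bonded O4, O4 is joined to O3, and O3 ends in H3. C2 is also bonded to a benzene ring, and that ring has a trifluoromethyl group meta to C2.

Now the right side. Where has O3 gone? It stands on S9 as a double-bonded oxygen, so the sulfide has become a sulfoxide. And H3? It has left O3 and stands on O6. The other product is a carboxylic acid: C2 holds O4 as its double-bonded oxygen and O6 with the former H3 as its hydroxyl group.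

Which bonds must change, then? Two bonds form, S9-O3 and H3-O6. Two break, O3-H3 and O3-O4. At C2, O4-C2 rises to a double bond and C2-O6 drops to a single bond. H3 starts and ends within the one acid partner, while O3 crosses to the sulfur. All these changes belong to one step. How high is it?

Energies are electronic, at B3LYP-D3(BJ)/def2-SVP; the barrier is counted from the complex of the two partners; each number in a solvent rests on single points at the gas-phase geometries and is set against the gas phase; 0.5 kcal/mol or less counts as about the same. In the calculation, the transfer of O3 onto S9 has a barrier of 18.5 kcal/mol in the gas phase. The bonds that change all lie at S9 and at the peroxy acid group. The conductor-like model lowers the barrier by 4.8 kcal/mol in acetonitrile and lowers it by 2.5 kcal/mol in toluene. SMD lowers the barrier by 2.7 kcal/mol in acetonitrile and lowers it by 1.2 kcal/mol in toluene. For acetonitrile SMD leaves the barrier 2.1 kcal/mol above the conductor-like model's, the larger of the two gaps between the models. S9 stays bonded to its methyl and trifluoromethyl groups. The charges are IAO charges. The named atoms are the sulfur S9 of the sulfide and C2, O3, O4, O6 and H3 of the peroxy acid group: S9-O3 and H3-O6 form, O3-H3 and O3-O4 break, O4-C2 rises to a double bond and C2-O6 drops to a single bond. Signs aside, the named atoms bear 0.74 e more charge at the transition state than at the reactant end of the path. Take 100 steps computed alike whose named atoms bear over 0.10 e more charge, signs aside, at the transition state: acetonitrile in the conductor-like model lowers the barrier in 62 of them, leaves it about the same in 21 and raises it in 17; this step is among the 62 with the lower barrier; in SMD acetonitrile lowers this step's barrier.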